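`Fc1cccc([C:10]([CH:8]=[C:9]=[O:2])=[O:1])c1.C[C:7]#[CH:4]>>C[c:7]1[c:9](=[O:2])[cH:8][c:10](-c2cccc(F)c2)[o:1][cH:4]1`

`C1CCC([C:10]([CH:8]=[C:9]=[O:2])=[O:1])C1.C[C:7]#[CH:4]>>C[c:7]1[c:9](=[O:2])[cH:8][c:10](C2CCCC2)[o:1][cH:4]1`

The two reactions drawn here belong to one class: read from left to right, each is a [4+2] cycloaddition of an alpha-oxoketene with an alkyne to a 4H-pyran-4-one.

In both the 3-fluorophenyl member and the cyclopentyl member, the alkyne is propyne: C7 carries the methyl group, C4 carries a hydrogen, and a triple bond joins the two. The other partner has the same reacting chain in both members. The ketone carbon C10 is double-bonded to O1 and singly bonded to C8. C8 carries a hydrogen and is double-bonded to the ketene carbon C9, which is double-bonded to O2.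

Two bonds form: O1-C4 and C9-C7. No bond breaks. The rest, as drawn, is a shift of double bonds: C10-C8 rises to a double bond, O1-C10 drops to a single bond, C8-C9 drops to a single bond, and C4-C7 goes from triple to double.

The one group that changes is the group on C10: a benzene ring with a fluorine in the 3-fluorophenyl member, a saturated five-carbon ring in the cyclopentyl member. C10 takes on no new partner itself, but it is bonded directly to O1, which does.

Each product has a six-membered ring with one oxygen in it. That ring runs O1, C10, C8, C9, C7, C4 and back to O1, with the ketone oxygen O2 on C9, the methyl group on C7 and the varied group on C10.

The kind of energy and the level stay the same throughout: electronic energy, at B3LYP-D3(BJ)/def2-SVP; the energies in both media rest on the geometries optimised in the gas phase; for either member a barrier is the height above the separated molecules; a gap is called only where it is larger than 1.0 kcal/mol.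

In the gas phase one finds a barrier of 16.3 kcal/mol for the 3-fluorophenyl member and of 18.1 kcal/mol for the cyclopentyl member; the 3-fluorophenyl member's is the lower by 1.8 kcal/mol.

In a conductor-like polarizable continuum model of acetonitrile, the 3-fluorophenyl member has a barrier of 19.7 kcal/mol and the cyclopentyl member one of 21.1 kcal/mol; the 3-fluorophenyl member's is the lower by 1.4 kcal/mol.

The barriers move by +3.4 kcal/mol for the 3-fluorophenyl member and by +3.0 kcal/mol for the cyclopentyl member between the gas phase and the conductor-like model of acetonitrile; the gap, the cyclopentyl member's barrier less the 3-fluorophenyl member's, goes from +1.8 kcal/mol to +1.4 kcal/mol: a move of 0.4 kcal/mol.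

Over 301 counted pairs, made of 218 reactions of this class, by size, the median move is 2.6 kcal/mol for a barrier and 0.4 kcal/mol for a gap, and eight gaps of ten move by 0.7 kcal/mol or less; where the gap is called in the gas phase, in 196 pairs, the order holds in the conductor-like model of acetonitrile in 170, turns in 2 and is too close to call in 24; the count takes in this pair too.

Where a further pair of the class comes in, carry the gap over from the gas phase to the conductor-like model of acetonitrile unchanged and allow 0.7 kcal/mol, which covers eight cases of ten; a barrier by itself moves by 2.6 kcal/mol in the median, at least twice as far as a gap (0.4 kcal/mol); these numbers leave aside how near the continuum model comes to the truth.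

The gap of this pair moves by 0.4 kcal/mol, which lies within the 0.7 kcal/mol that covers eight cases of ten; the order of the two holds, with the 3-fluorophenyl member the lower in the gas phase as in the conductor-like model of acetonitrile.

How often such an estimate holds was counted on some computed cases of the class; for further cases it may hold less often.

Outside that comparison, on the same geometries, the more reliable ωB97M-V/def2-TZVP gives gas-phase barriers of 24.6 kcal/mol for the 3-fluorophenyl member and 25.8 kcal/mol for the cyclopentyl member.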